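`C[CH:8](C)[CH2:9][NH:4][CH2:2]N`

Which groups sit on the reacting atoms? C8 is a methine carbon that bears two methyl groups and one hydrogen, and its fourth bond runs to C9. C9 is a methylene carbon set between C8 and N4. N4 is a secondary amine nitrogen: it bears one hydrogen, and its second carbon neighbour is C2. C2 is a methylene carbon too, and it carries H2, a second hydrogen and a terminal amino group. The reactant is a neutral open chain, with an isobutyl group and an aminomethyl group on one nitrogen.

What does the step do to this chain? It is drawn as `C[CH:8](C)[CH2:9][NH:4][CH2:2]N>>N/[CH:2]=[NH+:4]/[CH2-:9].C[CH2:8]C`. By its class are meant the steps of two public data sets, computed anew, that share its pattern of bonds formed, broken and changed in order between the same elements.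

Which bonds change? Two bonds break: C8-C9, which cuts the chain, and C2-H2. One bond forms: C8-H2. H2 thus passes from C2 to C8, two atoms apart along the chain, with N4 and C9 lying between them. C2-N4 rises to a double bond. At the saddle point the reacting atoms C8, C9, N4, C2 and H2 form a ring of five atoms.

What comes apart? Two molecules stand on the product side. C8 departs with its two methyl groups and now bears H2 in place of C9, which makes it the central carbon of propane, `CCC`. The other fragment, `[CH2-:9]/[NH+:4]=[CH:2]/N`, keeps the chain of C9, N4, C2 and the amino nitrogen. In it N4 bears a formal positive charge and keeps its hydrogen, C2 keeps the amino group and one hydrogen, and C9 is a methylene end with a formal negative charge.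

Gas phase, electronic energies, barriers from the minimum at the reactant end of the path; the geometries come from B3LYP-D3(BJ)/def2-SVP.

+0.6 kcal/mol: by so much this step's barrier moves from M06-2X/def2-TZVP, 87.7 kcal/mol, to ωB97M-V/def2-TZVP, 88.3 kcal/mol. Over 79 steps of the class, computed alike, that change has a median of +0.4 kcal/mol; its middle eight tenths run from -0.1 kcal/mol to +0.8 kcal/mol: this step lies inside that span. Between M06-2X/def2-TZVP and ωB97M-V/def2-TZVP the class's median move is small, +0.4 kcal/mol: on a next step of this class computed alike it is the allowance that counts: 0.5 kcal/mol around the barrier at M06-2X/def2-TZVP with the median added, as in eight of ten or more of these steps. This step's own sum, 88.1 kcal/mol, misses its barrier at ωB97M-V/def2-TZVP by 0.2 kcal/mol: within the allowance; taken as it is, the barrier at M06-2X/def2-TZVP misses that at ωB97M-V/def2-TZVP by 0.6 kcal/mol; this step is one of the 79 steps counted.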